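`CC(=O)[CH:4]=[N+:1]=[N-:7].C1CC1[C:5]#[CH:3]>>CC(=O)[C@@H:4]1[N:1]=[N:7][C:5](C2CC2)=[CH:3]1`

`CC[CH:4]=[N+:1]=[N-:7].C1CC1[C:5]#[CH:3]>>CC[C@H:4]1[N:1]=[N:7][C:5](C2CC2)=[CH:3]1`

The two reactions drawn here belong to one class: read from left to right, each is a 1,3-dipolar cycloaddition of a diazo compound to an alkyne.

The single change between the two structures is the group on C4: the acetyl member has an acetyl group there, joined through its carbonyl carbon, and the ethyl member has an ethyl group. In each member the diazo compound is a chain of C4, N1 and N7, with C4 bearing one hydrogen as well as that group, a double bond from C4 to N1, a formal positive charge on N1 and a formal negative charge on the terminal N7. The partner is the same in both members: a terminal alkyne with the triple bond C3-C5, hydrogen on C3 and a cyclopropyl ring on C5. Two bonds form in both reactions, C4-C3 and N7-C5, and the drawing marks none as breaking. C4-N1 drops to a single bond, and C3-C5 is a double bond in the product. The changed group stands directly on C4, an atom that gains a bond. Each product is a neutral ring of five atoms, C4, N1, N7, C5 and C3, with a nitrogen-nitrogen double bond; C4 is the ring's one saturated carbon and keeps its hydrogen and the acetyl or ethyl group, and C5 keeps the cyclopropyl ring.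

Which barrier is the lower is said only for gaps over 1.0 kcal/mol; each structure is the one optimised at B3LYP-D3(BJ)/def2-SVP, whatever the level of its energy; the two barriers have the same kind of zero: the separated molecules; every barrier below is an electronic energy in the gas phase. At B3LYP-D3(BJ)/def2-SVP the calculation gives 14.8 kcal/mol for the acetyl member and 11.3 kcal/mol for the ethyl member; between the two lies a gap of 3.5 kcal/mol, the ethyl member being the lower. At ωB97M-V/def2-TZVP the barrier is 18.2 kcal/mol for the acetyl member and 14.5 kcal/mol for the ethyl member; the gap is 3.7 kcal/mol, and the lower barrier is the ethyl member's. The change from B3LYP-D3(BJ)/def2-SVP to ωB97M-V/def2-TZVP moves the acetyl member's barrier by +3.4 kcal/mol and the ethyl member's by +3.2 kcal/mol: the gap (the ethyl member's barrier less the acetyl member's) goes from -3.5 kcal/mol to -3.7 kcal/mol and so moves by 0.2 kcal/mol. Among 560 counted pairs that 484 reactions of the class form, a single barrier moves by a median of 3.5 kcal/mol, the gap of a pair by a median of 0.4 kcal/mol, signs left aside; eight of ten gaps stay within 1.0 kcal/mol; where the gap is called at B3LYP-D3(BJ)/def2-SVP, in 403 pairs, the order holds at ωB97M-V/def2-TZVP in 370, turns in 6 and is too close to call in 27; this pair is among those counted. As for a further pair of this class, what the gap is at B3LYP-D3(BJ)/def2-SVP serves as the estimate at ωB97M-V/def2-TZVP, and eight of ten stay within 1.0 kcal/mol of that; a barrier by itself moves by 3.5 kcal/mol in the median, at least twice as far as a gap (0.4 kcal/mol); these numbers leave aside how near either level comes to the truth. With 0.2 kcal/mol, the move of this pair's gap lies within the allowance of 1.0 kcal/mol; the order of the two holds, with the ethyl member the lower at B3LYP-D3(BJ)/def2-SVP as at ωB97M-V/def2-TZVP.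

How often such an estimate holds was counted on some computed cases of the class; for further cases it may hold less often.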